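`CC(=O)[C:7]1(C)[N:3]=[CH:8][C:9]1(C)N`

In the four-membered ring of the reactant, C7 carries an acetyl group and a methyl group, and C9 carries an amino group and a methyl group. The other two ring atoms are N3 and C8, and C8 bears a hydrogen and is joined to N3 by a double bond. C7-C9 is the ring bond between the two carbons that bear these groups. The reaction as drawn is `CC(=O)[C:7]1(C)[N:3]=[CH:8][C:9]1(C)N>>CC(=O)/[C:7](C)=[N:3]\[CH:8]=[C:9](\C)N`. Reading one side against the other, C7-C9 breaks, C8-N3 drops to a single bond, C7-N3 rises to a double bond and C9-C8 rises to a double bond. With the ring opened, the acetyl group and the amino group stand at opposite ends of the chain of C7, N3, C8 and C9.

From these structures one would expect a ring opening in a single concerted motion. The forecaster reasoned that bond breaking and the shift of the pi electrons belong to one conrotatory twist, so that the path should show one transition state and no intermediate. The amino group on C9 should feed its lone pair into the developing double bond, and the acetyl group on C7 should act as an acceptor at the other terminus. The forecaster argued that this pairing would lower the barrier below that of a bare four-membered ring opening. The forecaster judged that the intrinsic cost of a four-electron opening would offset part of that gain. The forecaster expected the conjugated chain to make the step strongly exothermic; it inferred from this an early transition state.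

Now the path itself. Unless something else is named, an energy here is an electronic energy at B3LYP-D3(BJ)/def2-SVP in the gas phase, and a barrier is counted from the minimum at the reactant end of the path. Throughout, by bond order is meant the Wiberg bond order in the IAO basis, by charge the IAO charge. The bond to look at is C7-C9. 2% into the stretch of the path in which the bonds change, the electronic energy at B3LYP-D3(BJ)/def2-SVP in the gas phase stands at 7.8 kcal/mol above the minimum at the reactant end of the path; C7-C9 is 1.70 Å long (bond order 0.82). At what point does C7-C9 reach the middle of its change? C7-C9 reaches half of its change at 41% of the stretch of the path in which the bonds change. And where does the transition state lie? The transition state comes at 48% of that stretch. Regarding its position, the blind forecast that the transition state would be early does not hold: judged by how far the bond changes have come, the transition state is central.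

How high is the climb to that saddle point? The calculation gives a barrier of 21.9 kcal/mol in electronic energy above the minimum at the reactant end of the path at B3LYP-D3(BJ)/def2-SVP in the gas phase. Beside it stands a barrier of 29.9 kcal/mol in electronic energy above the minimum at the reactant end of the path at ωB97M-V/def2-TZVP//B3LYP-D3(BJ)/def2-SVP in the gas phase. The blind forecast of 24.0 kcal/mol for the barrier in electronic energy above the minimum at the reactant end of the path at B3LYP-D3(BJ)/def2-SVP in the gas phase came out 2.1 kcal/mol too high. On the shape of the profile, the blind forecast that the path would run in one stage holds: along the path the bonds change in one stage.

Past the saddle point, C7-C9 is again the bond to read. 99% into the stretch of the path in which the bonds change, the electronic energy at B3LYP-D3(BJ)/def2-SVP in the gas phase stands at 10.1 kcal/mol above the minimum at the reactant end of the path; C7-C9 is 2.60 Å long (bond order 0.09). The point at 99% of that stretch is not the path's end: its energy stands 22.2 kcal/mol above the minimum at the product end of the path. The step comes out with a reaction energy of -12.1 kcal/mol in electronic energy between the minima at the two ends of the path at B3LYP-D3(BJ)/def2-SVP in the gas phase.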